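Student: If you only had the drawn structures of this methoxy shift, how high a barrier and what kind of transition state would you have put down, and what does the calculation give?

Let me begin with what the forecaster could see, and what not. It saw the reactant `C=[C:3]([O:9]C)[C:5](C)=[C:6]=[O:1]` and the product `C=[C:3]=[C:5](C)[C:6](=[O:1])[O:9]C`, it was told which bonds change, and it knew the method and the medium. It saw no energy, no distance and no bond order. Read the structures yourself. The methoxy oxygen O9 sits on C3, and C3 is joined to C5, which carries a methyl group and the ketene carbon C6. In the product O9 sits on C6 as part of a methyl ester. That means O9-C6 forms and C3-O9 breaks. C3-C5 rises to a double bond, and C5-C6 drops to a single bond. The atoms O9, C3, C5 and C6 make up a ring of four at the transition state.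

Now the reasoning from those drawings alone. The forecaster pictured a lone pair on O9 attacking C6 while the bond from C3 to O9 loosens. It reasoned that this lone pair and the accepting orbital on C6 stand apart from the pi system that rearranges, so the usual penalty of a four-electron shift should be absent. It thought that C6 would be strongly electrophilic, which should keep the barrier under that of a generic alkoxy shift. The forecaster judged the driving force to be large, since a ketene and an enol ether would be traded for an ester and an allene. From that it inferred a transition state that should look like the reactant. The breaking bond should then be only moderately stretched, and the forming bond should still be long and slightly the longer of the two.

Then the calculation, starting with the geometry of the four-membered ring. For the new bond to the ketene carbon the saddle point shows an O9-C6 distance of 1.55 Å at the transition state, against an O9-C6 distance of 1.34 Å at the product end of the path. On this distance: the blind forecast of 1.95 Å for O9-C6 at the transition state came out 0.40 Å too long. The bond that is given up starts from a C3-O9 distance of 1.36 Å at the reactant end of the path, and the calculation gives a C3-O9 distance of 1.80 Å at the transition state. On this second distance: the forecast of 1.90 Å for C3-O9 came out 0.10 Å too long, which counts as a hit.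

Distances are one way to look at the saddle point; bond orders are another. A word on definitions: the charges are IAO charges and the bond orders are of Wiberg's kind, in the IAO basis, at B3LYP-D3(BJ)/def2-SVP. Counted in this way, O9-C6 stands at 64% of its change in bond order at the transition state, and C3-O9 stands at 54% of its change in bond order. For the pair as a whole, the two forming and breaking bonds have made 59% of their change in bond order on average. The carbon skeleton takes part too, with a bond order of 1.39 for C3-C5 and a bond order of 1.22 for C5-C6. As for the course of the path, along the path the bonds change in one stage, and the calculation gives a synchronicity of 0.92 at the transition state. On the position of the saddle point along the path: the blind forecast that the transition state would be early does not hold: the saddle point is central.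

That leaves the energies, and a convention comes with them: what follows is electronic energy at ωB97M-V/def2-TZVP on geometries from B3LYP-D3(BJ)/def2-SVP in the gas phase wherever nothing else is named, with each barrier counted from the minimum at the reactant end of the path. For the balance between the two ends the calculation gives a -6.8 kcal/mol reaction energy in electronic energy between the minima at the two ends of the path at ωB97M-V/def2-TZVP//B3LYP-D3(BJ)/def2-SVP in the gas phase. For the climb to the four-membered ring it gives a 40.0 kcal/mol barrier in electronic energy above the minimum at the reactant end of the path at ωB97M-V/def2-TZVP//B3LYP-D3(BJ)/def2-SVP in the gas phase. On the height of that climb: the blind forecast of 30.0 kcal/mol for the barrier in electronic energy above the minimum at the reactant end of the path at ωB97M-V/def2-TZVP//B3LYP-D3(BJ)/def2-SVP in the gas phase came out 10.0 kcal/mol too low.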